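Start with the frontier orbitals, and ask whose they are: partner A is `CS[c:6]1[cH:8][cH:3][cH:1]o1`, which bears C1, C3, C6 and C8, and partner B is `[CH2:5]=[C:7](C)C(=O)C(F)(F)F`, which bears C5 and C7. Orbitals mean little until the change they belong to is on the table, and the step as drawn is `CS[c:6]1o[cH:1][cH:3][cH:8]1.C[C:7](C(=O)C(F)(F)F)=[CH2:5]>>CS[C@@:6]12O[C@@H:1]([CH:3]=[CH:8]1)[C@:7](C)(C(=O)C(F)(F)F)[CH2:5]2`. As drawn, from left to right, this step is a Diels-Alder reaction. Any energy needs its footing stated: here the level is ωB97M-V/def2-TZVP//B3LYP-D3(BJ)/def2-SVP in the gas phase, energies are told in free energy (low modes after Grimme, 1 atm) and a barrier is measured from the separated molecules, save where something else is named.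

What, then, are the orbital energies? Partner A has the HOMO of partner A at -6.0 eV at B3LYP-D3(BJ)/def2-SVP and the LUMO of partner A at -0.3 eV at B3LYP-D3(BJ)/def2-SVP. Partner B has the HOMO of partner B at -7.8 eV at B3LYP-D3(BJ)/def2-SVP and the LUMO of partner B at -2.5 eV at B3LYP-D3(BJ)/def2-SVP. Which pairing lies closer? The gap from the HOMO of partner B to the LUMO of partner A at B3LYP-D3(BJ)/def2-SVP, 7.5 eV, is larger than the gap from the HOMO of partner A to the LUMO of partner B at B3LYP-D3(BJ)/def2-SVP, 3.5 eV. That compares orbitals; does charge really move in that direction? The question stays open until the transition state.

What has to be known next is what the structures demand. Two bonds form: C6-C5 and C1-C7. C5-C7 drops to a single bond, C8-C3 rises to a double bond, and C6-C8 and C3-C1 each drop to a single bond. C6 carries the methylthio group and is bonded to the ring oxygen; C1, bonded to the same oxygen, carries hydrogen. C5 is the methylene end of partner B, and C7 carries a methyl group and the trifluoroacetyl group. Do the two new bonds grow at one pace, with such different atoms at their ends?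

A measure of bonding is needed to judge that: bond orders are Wiberg bond orders in the IAO basis and charges are IAO charges, at B3LYP-D3(BJ)/def2-SVP. At the saddle point, the reacting atoms form a ring of six atoms. How long are the new contacts there? The optimised structure has lengths of 1.90 Å for C6-C5 and 2.45 Å for C1-C7 at the transition state. For scale, the path ends with C6-C5 measuring 1.57 Å at the product end of the path and C1-C7 measuring 1.61 Å. How much bonding stands behind those lengths? The bond order of C1-C7 at the transition state, 0.25, is smaller than that of C6-C5, 0.56. How far has each come? C6-C5 has made 59% of its change in bond order at the transition state, and C1-C7 has made 27% of its change in bond order. Along the path C6-C5 changes before C1-C7. Does an intermediate interrupt this? The path runs in one stage, and the transition state is central.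

Now the open question on charge: partner A has given up 0.22 e of charge at the transition state, and partner B has taken up 0.22 e of charge at the transition state.

How high is the barrier? The calculation arrives at a barrier that comes to 34.1 kcal/mol above the separated molecules, in free energy (low modes after Grimme, 1 atm) at ωB97M-V/def2-TZVP//B3LYP-D3(BJ)/def2-SVP in the gas phase. What does bending each partner into shape cost, and what comes back from their contact? The 22.4 kcal/mol of electronic energy to distort partner A, the 16.3 kcal/mol of electronic energy to distort partner B and the electronic interaction energy of -26.7 kcal/mol between them add up to the barrier of 12.0 kcal/mol in electronic energy above the separated molecules at B3LYP-D3(BJ)/def2-SVP in the gas phase. Where does the step end? The path closes with a reaction energy that comes to 6.8 kcal/mol between the separate, relaxed molecules of the two sides, in free energy (low modes after Grimme, 1 atm) at ωB97M-V/def2-TZVP//B3LYP-D3(BJ)/def2-SVP in the gas phase.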